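The tert-butyl member: `CC(C)(C)/[CH:2]=[CH:8]/[CH:3]=[CH2:7].N#C[C:4]#[CH:5]>>CC(C)(C)[C@@H:2]1[CH:8]=[CH:3][CH2:7][CH:5]=[C:4]1C#N`
The ethyl member: `CC/[CH:2]=[CH:8]/[CH:3]=[CH2:7].N#C[C:4]#[CH:5]>>CC[C@@H:2]1[CH:8]=[CH:3][CH2:7][CH:5]=[C:4]1C#N`
As drawn, from left to right, either reaction is a Diels-Alder reaction with an alkyne as the dienophile.

Common to both reactions is the alkyne, in which C4 and C5 share a triple bond, with a cyano group on C4 and a hydrogen on C5. Also common is the diene chain of four carbons, with double bonds C8-C2 and C7-C3 linked through the single bond C3-C8, and with C7 as its methylene end. In the tert-butyl member C2 carries a tert-butyl group, and in the ethyl member C2 carries an ethyl group. This is the one group that is changed, and it sits directly on an atom that gains a bond. Two bonds form: C7-C5 links the methylene end to the alkyne carbon bearing hydrogen, and C2-C4 links the substituted end of the diene to the alkyne carbon bearing the cyano group. C8-C2 and C7-C3 each drop to a single bond, C3-C8 rises to a double bond, and the triple bond C5-C4 becomes a double bond. Each product is a six-membered carbon ring running C2, C8, C3, C7, C5, C4, with its double bonds at C3-C8 and C5-C4. In that ring C7 is a methylene carbon, and C2 is a saturated carbon holding one hydrogen and the changed group, beside C4 with its cyano group.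

For either member a barrier is the height above the separated molecules; the level B3LYP-D3(BJ)/def2-SVP and the gas phase apply to every barrier here; one set of geometries, from B3LYP-D3(BJ)/def2-SVP, serves both kinds of energy, and the harmonic frequencies come from there too; two barriers that lie 1.0 kcal/mol or less apart count as too close to call; a free energy here means 298.15 K and an ideal gas at 1 atm for every molecule; at the saddle point the two molecules move as one: of two molecules' translation and rotation only one molecule's is left, and the free energy counts that loss where the electronic energy does not. For the tert-butyl member the barrier in electronic energy is 12.9 kcal/mol, for the ethyl member it is 10.2 kcal/mol: the ethyl member has the lower barrier, by 2.7 kcal/mol. In free energy, the tert-butyl member has a barrier of 25.5 kcal/mol and the ethyl member one of 22.4 kcal/mol: the two lie 3.1 kcal/mol apart, and the ethyl member has the lower barrier. The tert-butyl member's barrier moves by +12.6 kcal/mol from electronic energy to free energy, the ethyl member's by +12.2 kcal/mol; the gap, the ethyl member's barrier less the tert-butyl member's, goes from -2.7 kcal/mol to -3.1 kcal/mol: a move of 0.4 kcal/mol. Over 215 counted pairs, made of 239 reactions of this class, a barrier's move has a median size of 12.5 kcal/mol, a gap's move one of 0.4 kcal/mol, and eight of ten gaps move by no more than 0.7 kcal/mol; 138 of the pairs have a gap that is called in electronic energy: in free energy the order is kept in 126 of these, turned round in none and too close to call in 12; this pair is among those counted. For a further pair of this class, the gap in free energy is usually found within 0.7 kcal/mol of the gap in electronic energy; a barrier by itself moves by 12.5 kcal/mol in the median, at least twice as far as a gap (0.4 kcal/mol); the 0.7 kcal/mol comes from the spread of the gaps' moves and says nothing of the error of the harmonic treatment. The gap of this pair moves by 0.4 kcal/mol, which lies within the 0.7 kcal/mol that covers eight cases of ten; and the order stands: the lower barrier is the ethyl member's in electronic energy and in free energy.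

How often such an estimate holds was counted on some computed cases of the class; for further cases it may hold less often.

B3LYP-D3(BJ)/def2-SVP puts the electronic barriers too low: on the same geometries ωB97M-V/def2-TZVP gives 20.7 kcal/mol for the tert-butyl member and 18.4 kcal/mol for the ethyl member.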